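The question is this: for the reaction `CC[C:9](C)=[N+:6]=[N-:3].C[C:2]#[C:1]C(F)F>>CC[C@@:9]1(C)[N:6]=[N:3][C:1](C(F)F)=[C:2]1C`, how high is the barrier, how long are the two forming bonds at the transition state, and how far along the path does that transition state lie?

The forecaster could see the structures, the bonds that change and what was asked; it could see no number of the calculation. As drawn, from left to right, this step is a 1,3-dipolar cycloaddition of a diazo compound to an alkyne. Partner A is `CC[C:9](C)=[N+:6]=[N-:3]`, which bears N3, N6 and C9, and partner B is `C[C:2]#[C:1]C(F)F`, which bears C1 and C2. In partner A, C9 carries a methyl group and an ethyl group and is joined to N6, which is joined to the terminal N3. In partner B, C1 and C2 are the two carbons of the triple bond; C1 bears the difluoromethyl group and C2 bears a methyl group. Two bonds form, C9-C2 and N3-C1, and they close a five-membered ring that runs C9, N6, N3, C1, C2. C9-N6 is drawn double in partner A and single in the product. C2-C1 is drawn triple in partner B and double in the product.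

The forecaster reasoned that the two alkyl groups made C9 the nucleophilic end of the dipole. It argued that the difluoromethyl group on C1 polarised the triple bond toward attack at C2. C9-C2 should therefore be the shorter of the two forming bonds at the transition state. N3-C1 should be the longer of the two. The forecaster judged that the difference between them would stay moderate because the difluoromethyl group was a modest acceptor.

For the barrier, the forecaster weighed a reactive dialkyl diazo compound against an internal alkyne that it thought only mildly activated. It also thought that the double substitution at C9 would cost something at the leading bond. From these points the forecaster guessed one figure for the climb from the weakly bound complex. The forecaster expected a strongly exothermic step because two new sigma bonds would replace a pi bond and a dipole. An early transition state should go with that, with both forming bonds still long.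

The geometry comes first. The optimised structure of the transition state has C9-C2 at 2.31 Å at the transition state. The forecast of 2.25 Å for C9-C2 was 0.06 Å too short, which counts as a hit. For the other forming bond, the same structure has N3-C1 at 2.30 Å. The forecast of 2.50 Å for N3-C1 was 0.20 Å too long. The closed ring then has C9-C2 at 1.51 Å at the product end of the path and N3-C1 at 1.42 Å.

How far has the step come at the transition state? By bond order is meant the Wiberg bond order in the IAO basis, by charge the IAO charge, at B3LYP-D3(BJ)/def2-SVP. The bond order of C9-C2 at the transition state, 0.27, and that of N3-C1, 0.24, are about the same. Among the bonds drawn in the partners, the calculation has C9-N6 with a bond order of 1.29 at the transition state, C2-C1 with a bond order of 2.50 and N6-N3 with a bond order of 2.28. C9-C2 has made 28% of its change in bond order, and N3-C1 has made 21% of its change in bond order. The two forming bonds have made 24% of their change in bond order on average. The blind forecast that the transition state would be early holds: the saddle point is early.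

The frontier orbitals come next. Partner A has the HOMO of partner A at -5.4 eV at B3LYP-D3(BJ)/def2-SVP and the LUMO of partner A at -1.0 eV at B3LYP-D3(BJ)/def2-SVP. Partner B has the HOMO of partner B at -7.8 eV at B3LYP-D3(BJ)/def2-SVP and the LUMO of partner B at 0.2 eV at B3LYP-D3(BJ)/def2-SVP. The gap from the HOMO of partner A to the LUMO of partner B at B3LYP-D3(BJ)/def2-SVP, 5.6 eV, is smaller than the gap from the HOMO of partner B to the LUMO of partner A at B3LYP-D3(BJ)/def2-SVP, 6.8 eV.

The path has a single stage. Now the energies: here the level is ωB97M-V/def2-TZVP//B3LYP-D3(BJ)/def2-SVP in the gas phase, energies are told in electronic energy and a barrier is measured from the complex of the two partners, save where something else is named. The calculation places the two ends of the path at a -57.1 kcal/mol reaction energy at ωB97M-V/def2-TZVP//B3LYP-D3(BJ)/def2-SVP in the gas phase, in electronic energy, between the minima at the two ends of the path. For the climb to the transition state, it gives a 15.9 kcal/mol barrier at ωB97M-V/def2-TZVP//B3LYP-D3(BJ)/def2-SVP in the gas phase, in electronic energy, above the complex of the two partners. The blind forecast of 17.5 kcal/mol for the barrier in electronic energy above the complex of the two partners at ωB97M-V/def2-TZVP//B3LYP-D3(BJ)/def2-SVP in the gas phase was 1.6 kcal/mol too high, which counts as a hit.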